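On the left of `CC(C)[C@H:7](CC#N)[C:5](=O)[CH:1]=[N+:2]=[N-:4]>>CC(C)[C@H:7](CC#N)[CH:1]=[C:5]=O.[N:2]#[N:4]`, C7 carries a hydrogen, an isopropyl group and a methylene group that ends in a cyano group, and its fourth bond goes to C5. C5 is a ketone carbon, double-bonded to its oxygen. On its other side stands C1, which carries one hydrogen and the diazo group, made up of N2 and N4, drawn with a positive charge on N2 and a negative charge on N4. The reactant is a single molecule: a ketone with a diazo group on the carbon beside the carbonyl, and with C7 as its one stereocentre. In the reaction, the C1-N2 bond breaks, and N2 and N4 leave as a molecule of nitrogen gas, held by a triple bond. The C7-C5 bond breaks and the C7-C1 bond forms, which carries C7 across from C5 to C1. C5-C1 rises to a double bond. The organic product is a ketene: C1 now bears C7 and its hydrogen, and C5 is double-bonded to both C1 and the oxygen.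

We have computed 47 reactions of this reaction's class ourselves and counted them into a card (a summary in numbers, counted over reactions of one class); as drawn, each of them is a Wolff rearrangement; they all start from a diazoketone whose carbonyl carbon is bound to a CH2 group or a saturated CH group. All energies here are electronic, at ωB97M-V/def2-TZVP//B3LYP-D3(BJ)/def2-SVP in the gas phase, and a barrier is measured from the minimum at the reactant end of the path. From 32.7 kcal/mol to 37.0 kcal/mol run the middle eight tenths of the card's barriers; the median of all is 33.9 kcal/mol. Estimating each member by the median of all the others gives a mean absolute error of 1.4 kcal/mol, and 81% of the members come out within two kcal/mol. The card's estimate for this reaction, made without it, comes to 33.9 kcal/mol. This reaction's calculated barrier is 33.0 kcal/mol. This reaction's barrier falls inside the span of eight of ten of the card's barriers. The estimate missed by 0.9 kcal/mol, too high; that is smaller than the card's mean error of 1.4 kcal/mol. At the saddle point, for C7-C1 eight of ten of the card's reactions have 2.21 Å to 2.28 Å, the card estimates 2.24 Å, and the calculation gives 2.23 Å; for C7-C5 eight of ten of the card's reactions have 1.59 Å to 1.66 Å, the card estimates 1.61 Å, and the calculation gives 1.60 Å; for C1-N2 eight of ten of the card's reactions have 2.09 Å to 2.22 Å, the card estimates 2.15 Å, and the calculation gives 2.17 Å.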